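In `[CH3:5][OH:9].C1CC1[CH:2]=[O:8]>>[CH2:5]=[O:9].C1CC1[CH2:2][OH:8]`, which bonds have to be made and broken, and how high is the barrier of this step? As drawn, from left to right, this step is an uncatalysed transfer of two hydrogens from an alcohol to a carbonyl group. H5-C2 and H9-O8 have to be made, and H5-C5 and O9-H9 have to be broken. Two further bonds change their order: C5-O9 rises to a double bond, and C2-O8 drops to a single bond.

The alcohol is methanol, `[CH3:5][OH:9]`. Its carbon C5 carries three hydrogens, one of them H5, and a single bond to O9. O9 carries H9 and is bonded to nothing else beyond C5. The two hydrogens that change partners therefore start on neighbouring atoms of one molecule.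

The carbonyl compound is cyclopropanecarbaldehyde, `[O:8]=[CH:2]C1CC1`. Its carbonyl carbon C2 carries one hydrogen, a double bond to O8 and a single bond to a carbon of a three-membered ring. O8 carries no hydrogen. All three carbon-carbon bonds of that ring stand unchanged on the right of the arrow.

H5 is exchanged between the two carbons, C5 and C2, and H9 between the two oxygens, O9 and O8. No acid, base or metal is drawn on either side, and neither molecule carries a formal charge.

New on the right are formaldehyde, `[CH2:5]=[O:9]`, whose C5 bears two hydrogens and a double bond to O9, and cyclopropylmethanol, `[OH:8][CH2:2]C1CC1`, whose C2 now bears two hydrogens and whose O8 is a hydroxyl oxygen.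

Counted from the separated molecules; in this class two molecules meet at the saddle point; all at B3LYP-D3(BJ)/def2-SVP, geometries and harmonic frequencies too, as ideal gases at 298.15 K and 1 atm each. From electronic to Gibbs free energy a barrier adds three changes: zero-point energy, thermal enthalpy, and entropy times minus the temperature. A correction of +8.9 kcal/mol leads from 25.2 kcal/mol in electronic energy to 34.1 kcal/mol in free energy. By itself the entropy term is +12.5 kcal/mol: two molecules that moved freely are one unit at the saddle point, and that motion is now vibration. In the 91 reactions counted for this class the median correction is +9.7 kcal/mol, four in five from +8.9 kcal/mol to +10.4 kcal/mol; here it lies at the lower end of that range. Adding 9.7 kcal/mol to the electronic barrier of each of these reactions gave the one in free energy to within 0.8 kcal/mol in at least four cases in five: the margin to keep. Here: 25.2 kcal/mol plus 9.7 kcal/mol makes 34.9 kcal/mol, against 34.1 kcal/mol computed: 0.8 kcal/mol apart, inside the margin. With the geometries unchanged, a better level, ωB97M-V/def2-TZVP, gives this step an electronic barrier of 33.4 kcal/mol.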